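I start with what is drawn. The reactant is `CO/[CH:2]=[CH:5]\[O:7][CH2:1]/[CH:4]=[CH:6]/C`. O7 links a two-atom arm and a three-atom arm. One arm is C5 and C2, joined by a double bond, and C2 carries a methoxy group. The other arm is C1, C4 and C6, and C6 carries a methyl group. C1 is a methylene bonded to O7.

Now the bonds. C2-C6 forms. O7-C1 breaks. C5-O7 rises to a double bond, which leaves an aldehyde at C5. C1-C4 rises to a double bond. C2-C5 drops to a single bond. C4-C6 drops to a single bond. The product is `CO[C@H:2]([C@@H:6](C)[CH:4]=[CH2:1])[CH:5]=[O:7]`. The reacting atoms form a ring of six at the transition state, and its shape is boat.

What would one guess from this alone? The forecaster reasoned that a single step which trades two sigma bonds around the ring should cost a good deal. It thought the methoxy group on C2 would ease the climb somewhat, and it thought the methyl group on C6 would take back a part of that gain. It expected the boat shape to add a further cost. For the reaction energy, the forecaster argued that the new carbonyl group should pull the step toward the product. It reasoned that the methoxy group would give up its conjugation with the double bond, so the release was expected to be weakened.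

I need a convention next: unless something else is named, an energy here is an electronic energy at ωB97M-V/def2-TZVP on geometries from B3LYP-D3(BJ)/def2-SVP in the gas phase, and a barrier is counted from the reactant at its lowest located minimum. From that zero I get a barrier in electronic energy above the reactant at its lowest located minimum at ωB97M-V/def2-TZVP//B3LYP-D3(BJ)/def2-SVP in the gas phase that comes to 33.8 kcal/mol. On the height of the saddle point, the blind forecast of 31.0 kcal/mol for the barrier in electronic energy above the reactant at its lowest located minimum at ωB97M-V/def2-TZVP//B3LYP-D3(BJ)/def2-SVP in the gas phase came out 2.8 kcal/mol too low. The other starting point yields a barrier in electronic energy above the minimum at the reactant end of the path at ωB97M-V/def2-TZVP//B3LYP-D3(BJ)/def2-SVP in the gas phase that comes to 33.5 kcal/mol. Across the two sides I find a -18.5 kcal/mol reaction energy in electronic energy between the separate, relaxed molecules of the two sides at ωB97M-V/def2-TZVP//B3LYP-D3(BJ)/def2-SVP in the gas phase. The blind forecast of -16.0 kcal/mol for the reaction energy in electronic energy between the separate, relaxed molecules of the two sides at ωB97M-V/def2-TZVP//B3LYP-D3(BJ)/def2-SVP in the gas phase came out 2.5 kcal/mol too high. Then I vary the level on fixed geometries: with the saddle point and the minima on both sides kept as optimised at B3LYP-D3(BJ)/def2-SVP, the barrier in electronic energy above the reactant at its lowest located minimum in the gas phase comes to 25.7 kcal/mol at B3LYP-D3(BJ)/def2-SVP, 24.3 kcal/mol at B3LYP-D3(BJ)/6-31G(d), 28.8 kcal/mol at PBE0-D3(BJ)/def2-TZVP, 31.8 kcal/mol at ωB97X-D/6-311+G(d,p) and 33.8 kcal/mol at ωB97M-V/def2-TZVP.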